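`[CH2:2]=[NH+:9][CH2-:4].CC(=O)O[CH:1]=[CH2:5]>>CC(=O)O[C@H:1]1[CH2:4][NH:9][CH2:2][CH2:5]1`

`[CH2:2]=[NH+:9][CH2-:4].C[CH:1]=[CH2:5]>>C[C@H:1]1[CH2:4][NH:9][CH2:2][CH2:5]1`

The two reactions shown share their class: either one, taken from left to right as drawn, is a 1,3-dipolar cycloaddition of an azomethine ylide to an alkene.

The one change between the two structures is a single group: acetoxy in the acetoxy member, bound through its ester oxygen, and methyl in the methyl member. The left-hand side of each reaction holds two separate molecules: the azomethine ylide, with C2 double-bonded to a positively charged N9 and a negatively charged C4 on N9, and an alkene with its double bond between C5 and C1. The right-hand side holds one molecule, a saturated five-membered ring of C1, C4, N9, C2 and C5, with N9 now neutral. In both members two new bonds form, C2-C5 and C4-C1, and no bond is gone outright. C2-N9 drops to a single bond, and C5-C1 drops to a single bond. The changed group stands on C1, an atom whose bonds change: an alkene carbon on the left, a ring carbon on the right.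

Either member's reaction energy is a difference between the separate, relaxed molecules of the two sides: right-hand side less left-hand side; the reaction energies compared are electronic ones, for the gas phase; the four numbers rest on the structures optimised at B3LYP-D3(BJ)/def2-SVP; a difference of 1.0 kcal/mol or less is too close to call; above that, the lower reaction energy is the more negative or less positive one.

The acetoxy member's reaction energy at B3LYP/def2-SVP amounts to -61.8 kcal/mol, the methyl member's to -60.4 kcal/mol: the acetoxy member is lower in reaction energy by 1.4 kcal/mol.

Taken at B3LYP-D3(BJ)/def2-SVP, the reaction energy is -67.7 kcal/mol in the acetoxy member's case and -65.7 kcal/mol in the methyl member's; the acetoxy member's reaction energy is the lower of the two, by 2.0 kcal/mol.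

On paper, the methyl member's reaction forwards and the acetoxy member's backwards add up to an exchange, whose energy is the methyl member's reaction energy less the acetoxy member's.

From B3LYP/def2-SVP to B3LYP-D3(BJ)/def2-SVP, -5.9 kcal/mol is the shift of the acetoxy member's reaction energy and -5.3 kcal/mol that of the methyl member's; that takes the difference from +1.4 kcal/mol to +2.0 kcal/mol: a change of 0.6 kcal/mol.

The count for this class covers 603 pairs built from 487 reactions: one reaction energy shifts by 7.7 kcal/mol and a pair's difference by 0.8 kcal/mol (median sizes); in eight pairs out of ten the difference changes by 1.4 kcal/mol at most; 487 pairs can be ranked at B3LYP/def2-SVP, and at B3LYP-D3(BJ)/def2-SVP the ranking is unchanged in 442, reversed in 2 and lost, as too close, in 43; the pairs counted for the class include this pair.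

On a further pair from this class, the difference at B3LYP/def2-SVP is kept as the estimate at B3LYP-D3(BJ)/def2-SVP, with 1.4 kcal/mol either way covering eight cases out of ten; the lower member stays the lower in 442 of 487 pairs that can be ranked; one reaction energy alone shifts by 7.7 kcal/mol in the median, at least double the 0.8 kcal/mol of a difference; the accuracy of either level is not what these counts test.

The rule, applied to this pair, misses by 0.6 kcal/mol, within the 1.4 kcal/mol allowed; and the acetoxy member keeps the lower reaction energy from B3LYP/def2-SVP to B3LYP-D3(BJ)/def2-SVP.

How often such an estimate holds was counted on some computed cases of the class; for further cases it may hold less often.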